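`OC[c:9]1[n:3][n:7][cH:11][n:1][n:5]1.C[C:2]#[CH:6]>>C[C:2]1=[CH:6][C@:9]2(CO)[N:3]=[N:7][C@H:11]1[N:1]=[N:5]2`

`Br[c:9]1[n:3][n:7][cH:11][n:1][n:5]1.C[C:2]#[CH:6]>>C[C:2]1=[CH:6][C@:9]2(Br)[N:3]=[N:7][C@H:11]1[N:1]=[N:5]2`

Each of the two reactions drawn here, read from left to right, is a Diels-Alder reaction of an azine with an alkyne.

Both reactions use the same alkyne, propyne, and the same ring skeleton. In propyne, C2 carries the methyl group and C6 carries a hydrogen, with a triple bond between them. The ring has six atoms, four nitrogens and two carbons, and runs from C9 through N3, N7, C11, N1 and N5 back to C9. C11 carries a hydrogen in the hydroxymethyl member and in the bromo member alike. In both reactions two bonds form, C9-C6 and C11-C2, so the alkyne spans the ring from one ring carbon to the other. Nothing leaves, and no bond breaks outright. C6-C2 drops to a double bond. N3-N7 and N5-N1 each rise to a double bond. The four ring bonds between carbon and nitrogen, C9-N3, C9-N5, N1-C11 and N7-C11, each drop to a single bond. The one change is the group on C9: a hydroxymethyl group, joined through its carbon, in the hydroxymethyl member, and a bromine atom in the bromo member. That group sits directly on C9, an atom that gains a bond. Each product is a cage with C9 and C11 as bridgeheads, joined by three two-atom bridges: N3-N7, N5-N1 and C6-C2.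

At 1.0 kcal/mol or less a gap counts as too close to call; the barriers are given in electronic energy, in the gas phase; the geometries come from B3LYP-D3(BJ)/def2-SVP for both levels; both members' barriers are counted from the separated molecules.

The hydroxymethyl member's barrier stands at 14.7 kcal/mol and the bromo member's at 17.2 kcal/mol at M06-2X/def2-TZVP: the hydroxymethyl member has the lower barrier, by 2.5 kcal/mol.

At ωB97M-V/def2-TZVP one finds a barrier of 14.9 kcal/mol for the hydroxymethyl member and of 17.0 kcal/mol for the bromo member: the hydroxymethyl member has the lower barrier, by 2.1 kcal/mol.

Going from M06-2X/def2-TZVP to ωB97M-V/def2-TZVP, the barrier of the hydroxymethyl member moves by +0.2 kcal/mol, that of the bromo member by -0.2 kcal/mol; the gap, the bromo member's barrier less the hydroxymethyl member's, goes from +2.5 kcal/mol to +2.1 kcal/mol: a move of 0.4 kcal/mol.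

Over 50 counted pairs, made of 50 reactions of this class, a single barrier moves by a median of 0.2 kcal/mol, the gap of a pair by a median of 0.3 kcal/mol, signs left aside; eight of ten gaps stay within 0.5 kcal/mol; counted over the 21 pairs whose gap is called at M06-2X/def2-TZVP: the same order at ωB97M-V/def2-TZVP in 17, the other order in none, too close to call in 4; this pair is among those counted.

Turning to a further pair of the class, what the gap is at M06-2X/def2-TZVP serves as the estimate at ωB97M-V/def2-TZVP, and eight of ten stay within 0.5 kcal/mol of that; a barrier by itself moves by 0.2 kcal/mol in the median, no further than a gap (0.3 kcal/mol); what is counted is what the change of level does to a pair's gap, not the error of either level.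

This pair's own move of the gap, 0.4 kcal/mol, lies within the 0.5 kcal/mol that covers eight cases of ten; the pair's order holds: the hydroxymethyl member has the lower barrier at M06-2X/def2-TZVP and at ωB97M-V/def2-TZVP.

How often such an estimate holds was counted on some computed cases of the class; for further cases it may hold less often.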